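The forecaster had the drawn structures, the bonds that change and the setting of the calculation, and it had none of the calculation's numbers. Here is the step as it saw it: `[nH]1c2c([nH]c1=O)cc(-c1cc3[C@H](C(N(C[C@@H]4CCC[N:9]4CCC[CH2:2][Br:6])C)=O)N(C=Nc3cc1C)c1cc(cc(Cl)c1)C)cc2>>c1c(c(C)cc2c1[C@@H](N(c1cc(Cl)cc(c1)C)C=N2)C(=O)N(C)C[C@H]1[N+:9]2(CCC1)CCC[CH2:2]2)-c1cc2c(cc1)[nH]c([nH]2)=O.[Br-:6]`. As drawn, the step is a displacement of bromide by an amine of the same chain, which closes a ring.

On the left, N9 is a ring nitrogen bonded to three carbons, and a chain of four carbons runs from it to C2, which bears Br6. On the right, N9 carries a positive charge and is bonded to C2, and Br6 stands apart as bromide. So N9-C2 forms and C2-Br6 breaks. The rest of the molecule, with its amide group and cyclic urea, is drawn the same on both sides.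

The forecaster reasoned that the main cost in the gas phase would be charge separation. A neutral amine and a neutral alkyl bromide would have to become an ammonium centre and a bromide ion, with nothing around to stabilise them. The forecaster thought that a good leaving group and a basic tertiary nitrogen should bring the barrier down. It judged that the short tether would keep nitrogen, carbon and bromine from lining up, and that this would add some cost. The chain being held close to the nitrogen should offset part of that. The forecaster expected only a small benefit from the polar groups in the remainder of the molecule. The forecaster pictured a fairly late, strongly polarised transition state, with the carbon-bromine bond greatly stretched and the forming nitrogen-carbon bond longer than in the product.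

Geometries and energies were computed with OrbMol v2 (a neural network potential). For the energies, the zero is the path's first minimum, in gas-phase electronic energy. The calculation returns a 16.3 kcal/mol barrier for this ring closure. The blind guess of 24.0 kcal/mol for the barrier turned out 7.7 kcal/mol too high. The step as a whole carries a -8.9 kcal/mol reaction energy, from the first minimum to the last, the products lying together as an ion pair. A single initial conformer lies behind the barrier.

For the bond to bromine, the optimised structures have a C2-Br6 separation of 1.97 Å at the start of the path and C2-Br6 measuring 2.46 Å in the transition structure. The guess of 2.55 Å for C2-Br6 ended up 0.09 Å too long. GFN2-xTB provided the Wiberg bond orders. On that measure, the saddle point has a bond order of 0.58 for C2-Br6 at the saddle and a bond order of 0.29 for N9-C2. These bond orders put the transition state earlier than the fairly late one the forecaster pictured. The new bond to nitrogen stands at N9-C2 measuring 2.10 Å in the transition state, against N9-C2 measuring 1.53 Å at the path's product end. The blind forecast of 2.03 Å for N9-C2 in the transition structure ended up 0.07 Å too short. The potential mimics ωB97M-V/def2-TZVPD.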